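I start with the drawing. In `[C-:4]#[N+:5][c:3]1ccccc1C[Si](C)(C)C` a benzene ring carries two neighbouring groups. C3 is the ring carbon bonded to N5, and N5 is triply bonded to the terminal carbon C4. N5 carries the formal positive charge and C4 the formal negative one. The ring carbon next to C3 bears a methylene group, and that methylene is bonded to a trimethylsilyl group. Now I look at `C[Si](C)(C)Cc1cccc[c:3]1[C:4]#[N:5]`. There C4 sits on C3 and N5 is the terminal atom. The ring and the silicon group stay as drawn. So two bonds change: C3-N5 breaks and C3-C4 forms.

The step drawn here, read from left to right, is a rearrangement of an isocyanide to a nitrile.

Before any number, I ask what the structures alone suggest. The forecaster pictured C3, C4 and N5 all partly bonded in one bridged arrangement. The forecaster reasoned that the carbon-nitrogen bond would be largely broken before the new carbon-carbon bond was well formed. The forecaster thought this cost should fix the height of the barrier. The forecaster assumed that the group next to C3 would change that height only slightly. The nitrile triple bond and the new bond to the ring carbon should be much stronger than the isocyanide arrangement with its formal charges. The forecaster expected a downhill step from that.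

Now I need a yardstick. Unless something else is named, an energy here is an electronic energy at ωB97M-V/def2-TZVP on geometries from B3LYP-D3(BJ)/def2-SVP in the gas phase, and a barrier is counted from the reactant at its lowest located minimum. I go to the saddle point. The climb comes out as a 37.6 kcal/mol barrier in electronic energy above the reactant at its lowest located minimum at ωB97M-V/def2-TZVP//B3LYP-D3(BJ)/def2-SVP in the gas phase. On the height of the climb, the blind forecast of 38.0 kcal/mol for the barrier in electronic energy above the reactant at its lowest located minimum at ωB97M-V/def2-TZVP//B3LYP-D3(BJ)/def2-SVP in the gas phase lies 0.4 kcal/mol over the calculated value and counts as a hit.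

Next I try another starting point. The path has a minimum of its own at its first end. Counted from there, the calculation has a 37.6 kcal/mol barrier in electronic energy above the minimum at the reactant end of the path at ωB97M-V/def2-TZVP//B3LYP-D3(BJ)/def2-SVP in the gas phase.

Now I keep the geometries and change the level. The barrier in electronic energy above the reactant at its lowest located minimum in the gas phase, always with the saddle point and the minima on both sides as optimised at B3LYP-D3(BJ)/def2-SVP, comes to 42.4 kcal/mol at B3LYP-D3(BJ)/def2-SVP, 39.2 kcal/mol at ωB97X-D/6-311+G(d,p), 42.6 kcal/mol at ωB97X-D/def2-SVP, 39.9 kcal/mol at ωB97X-D/def2-TZVP and 37.6 kcal/mol at ωB97M-V/def2-TZVP. I take the shifts one at a time. In electronic energy in the gas phase, the change from B3LYP-D3(BJ)/def2-SVP to ωB97X-D/def2-SVP//B3LYP-D3(BJ)/def2-SVP moves the barrier, counted from the reactant at its lowest located minimum, by 0.1 kcal/mol, which counts as about the same. Then comes the next one. In electronic energy in the gas phase, the change from B3LYP-D3(BJ)/def2-SVP to ωB97X-D/def2-TZVP//B3LYP-D3(BJ)/def2-SVP lowers the barrier, counted from the reactant at its lowest located minimum, by 2.5 kcal/mol. One more remains. In electronic energy in the gas phase, the change from B3LYP-D3(BJ)/def2-SVP to ωB97X-D/6-311+G(d,p)//B3LYP-D3(BJ)/def2-SVP lowers the barrier, counted from the reactant at its lowest located minimum, by 3.2 kcal/mol.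

Last I set the two ends of the step against each other. Between them the calculation places a reaction energy of -20.0 kcal/mol in electronic energy between the separate, relaxed molecules of the two sides at ωB97M-V/def2-TZVP//B3LYP-D3(BJ)/def2-SVP in the gas phase. The blind forecast of -21.0 kcal/mol for the reaction energy in electronic energy between the separate, relaxed molecules of the two sides at ωB97M-V/def2-TZVP//B3LYP-D3(BJ)/def2-SVP in the gas phase lies 1.0 kcal/mol under the calculated value and counts as a hit.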